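`[CH2:3]=[O+:8][O-:5].Fc1ccccc1[CH:2]=[CH2:6]`

C3-C2 and O5-C6 are the two bonds to make in `[CH2:3]=[O+:8][O-:5].Fc1ccccc1[CH:2]=[CH2:6]>>Fc1ccccc1[C@@H:2]1[CH2:3][O:8][O:5][CH2:6]1`. The step drawn here, read from left to right, is a 1,3-dipolar cycloaddition of a carbonyl oxide to an alkene. On the left stand two molecules. One is a bare carbonyl oxide, a chain of three heavy atoms. Its methylene carbon C3 is double-bonded to O8, and O8, with a formal plus charge, is single-bonded to O5, with a formal minus charge. The other is the alkene, a benzene ring with two neighbouring substituents, a fluorine and a vinyl group. In the vinyl group, C2 is bonded to the benzene ring and bears one hydrogen, and C6 is the terminal methylene, double-bonded to C2. On the right stands one molecule, a saturated five-membered ring of three carbons and two oxygens, in the order C2, C3, O8, O5, C6. The fluorinated benzene ring is bonded to C2, which lies between the methylenes C3 and C6. No bond is lost outright; what goes is one of the two links in each double bond. C3-O8 drops to a single bond, and C2-C6 drops to a single bond. The formal charges on O8 and O5 are gone on the product side. A reaction energy is the difference between the separate, relaxed molecules of the two sides; the geometries come from B3LYP-D3(BJ)/def2-SVP and stay the same at both levels; electronic energies in the gas phase are used throughout. This step's reaction energy reads -65.1 kcal/mol at B3LYP-D3(BJ)/def2-SVP and -58.3 kcal/mol at B3LYP-D3(BJ)/def2-TZVP; the shift is +6.8 kcal/mol. Among the 241 steps counted for this class, the median shift is +7.1 kcal/mol and eight of ten fall between +6.5 kcal/mol and +8.1 kcal/mol; among those counted, this step lies inside that span. With a further step of this class in hand, add 7.1 kcal/mol to its reaction energy at B3LYP-D3(BJ)/def2-SVP to estimate the one at B3LYP-D3(BJ)/def2-TZVP, give or take 1.0 kcal/mol, that span's farthest reach from its median; such a margin covers the move from one level to the other and says nothing of the error left at the second. Applied to this step, the rule turns -65.1 kcal/mol into -58.0 kcal/mol (plus 7.1 kcal/mol), where B3LYP-D3(BJ)/def2-TZVP gives -58.3 kcal/mol, a gap of 0.3 kcal/mol, inside the margin. B3LYP-D3(BJ)/def2-TZVP puts this step's reaction energy too high: on the same geometries ωB97M-V/def2-TZVP gives -69.3 kcal/mol.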